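`C[N+:4](=[CH2:2])[N-:9]C(=O)C(F)(F)F.COC(=O)O[CH:5]=[CH2:7]`

C2-C5 and N9-C7 are the two bonds to make in `C[N+:4](=[CH2:2])[N-:9]C(=O)C(F)(F)F.COC(=O)O[CH:5]=[CH2:7]>>COC(=O)O[C@H:5]1[CH2:2][N:4](C)[N:9](C(=O)C(F)(F)F)[CH2:7]1`. The step drawn here, read from left to right, is a 1,3-dipolar cycloaddition of an azomethine imine to an alkene. The azomethine imine is `C[N+:4](=[CH2:2])[N-:9]C(=O)C(F)(F)F`: its central atom N4 bears a formal positive charge and a methyl group, and it is doubly bonded to the methylene carbon C2 and singly bonded to N9. N9 bears the formal negative charge and a trifluoroacetyl group, whose carbonyl carbon is attached directly to N9 and carries the trifluoromethyl group. The alkene is `COC(=O)O[CH:5]=[CH2:7]`, methyl vinyl carbonate: C7 is its terminal methylene carbon, and C5 is a carbon with one hydrogen, joined through oxygen to the methoxycarbonyl group. The new bonds join the methylene end C2 of the azomethine imine to the oxygen-bearing carbon C5, and N9 to the terminal carbon C7. C2-N4 drops to a single bond, and C5-C7 drops to a single bond. The formal charges on N4 and N9 are gone in the product `COC(=O)O[C@H:5]1[CH2:2][N:4](C)[N:9](C(=O)C(F)(F)F)[CH2:7]1`, a five-membered ring of three carbons and two adjacent nitrogens. C5 is the one stereocentre of that ring as drawn, with the carbonate oxygen on it, and it lies between the two methylene carbons C2 and C7. The structures are the gas-phase ones throughout, and a solvent model is laid on them in single-point calculations; one level serves throughout, B3LYP-D3(BJ)/def2-SVP, and the energies are electronic; the zero of every barrier is the separated molecules. This step has a barrier of 6.6 kcal/mol in the gas phase and one of 8.2 kcal/mol in a conductor-like polarizable continuum model of toluene, and the shift is +1.6 kcal/mol. Taking the 222 counted steps of the class together, the median shift of the barrier is +1.6 kcal/mol; eight of ten lie between +0.8 kcal/mol and +2.6 kcal/mol; this step is one of the counted; it lies within that span. For a further step that belongs to this class, to get the barrier in the conductor-like model of toluene, add 1.6 kcal/mol to the one in the gas phase; the margin on that is 1.0 kcal/mol, the span's greatest distance from the median; the margin speaks of the shift alone and leaves open whether the continuum model is right; with 1.0 kcal/mol of margin on 1.6 kcal/mol, eight cases of ten share the sign of the shift, while its size runs from +0.8 kcal/mol to +2.6 kcal/mol. Put to this step, the rule gives 6.6 kcal/mol plus 1.6 kcal/mol, or 8.2 kcal/mol: to the tenth the barrier computed in the conductor-like model of toluene; with nothing added the gap would be 1.6 kcal/mol.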